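Question: for the addition of `N[CH:2]=[O:6]` to `C[C:9](C)=[C:7](C)O` giving `CC1(C)O[C@H](N)[C@@]1(C)O`, what would be forecast from the structures alone for the two forming bonds, the position of the transition state and the barrier, and what does the calculation return for each item?

The forecaster thought at once of a four-centre closure between the carbon-carbon double bond of one reactant and the carbonyl group of the other. It reasoned that such a closure would have poor orbital overlap, and it expected the barrier to suffer for that. The forecaster argued that the hydroxyl group should make C9 the richer terminus of the double bond, so that C7 would be an unwilling attacker of C2. The forecaster also thought that the amino group would push density toward O6, and that C2 would therefore be a poor receiver. The forecaster mistook the pairing of O6 with C9, which in fact joins two electron-rich ends, for the well-suited one, but it expected the two methyl groups on C9 to make the approach of O6 costly. The carbon-carbon contact should therefore be the tighter of the two, and the carbon-oxygen contact was expected to be the wider one. The forecaster judged such lengths to lie in the middle between the two sides, and it expected a product not much removed in energy from the reactants. It concluded that the transition state would be neither early nor late. The forecaster reasoned that the mismatch, the load on C9 and the poor overlap would combine in the height that it named for the barrier.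

Now the structures as drawn, with labels: `C[C:7](O)=[C:9](C)C.N[CH:2]=[O:6]>>C[C@@:7]1(O)[C@@H:2](N)[O:6][C:9]1(C)C`. C7-C2 forms and C9-O6 forms, which gives an oxetane as the one product. C7-C9 drops to a single bond, and C2-O6 drops to a single bond. The reacting atoms form a ring of four atoms at the transition state.

The RGD1 data set reports no path followed from this saddle point at a DFT level; it assigned the saddle point to this reaction with a trained classifier. The saddle point and the energies are the set's: electronic energies at B3LYP-D3/TZVP in the gas phase, each side as the set optimised it, each molecule on its own. Ours, at B3LYP-D3(BJ)/def2-SVP on the set's geometries, are the bond orders (Wiberg, IAO basis) and the IAO charges.

The carbon-carbon contact comes up as the opening item, and the optimised saddle point has a C7-C2 distance of 1.77 Å at the transition state. On this contact, the forecast of 2.02 Å for C7-C2 is 0.25 Å longer than the calculated value. Across the ring the same structure shows a C9-O6 distance of 2.23 Å. The forecast of 2.20 Å for C9-O6 is 0.03 Å shorter than the calculated value and counts as a hit.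

Bond orders say what these lengths amount to. The two new contacts carry a C7-C2 bond order of 0.60 and a C9-O6 bond order of 0.28. The two former double bonds are found with a C7-C9 bond order of 1.15 and a C2-O6 bond order of 1.23. Expressed as shares of the whole change, C7-C2 has made 65% of its change in bond order, and C9-O6 has made 31% of its change in bond order. On average the two forming bonds stand at 48% of their change in bond order. As to where the saddle point stands between the two sides, the blind forecast that the transition state would be central holds: this is a central transition state.

The energies remain. Product set against reactants yields a 9.0 kcal/mol reaction energy. The back reaction meets a reverse barrier of 45.8 kcal/mol above the product. In the forward direction the calculation gives a 54.8 kcal/mol barrier above the separate reactants. For this height, the blind forecast of 40.0 kcal/mol for the barrier lies 14.8 kcal/mol under the calculated value.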